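`C/[N:7]=[N+:2](\C)[N-:9]C(=O)C(F)(F)F.Cl[C:3]#[CH:1]>>C[N:7]1[N:2](C)[N:9](C(=O)C(F)(F)F)[CH:1]=[C:3]1Cl`

`C/[N:7]=[N+:2](\C)[N-:9]c1cccc(F)c1.Cl[C:3]#[CH:1]>>C[N:7]1[N:2](C)[N:9](c2cccc(F)c2)[CH:1]=[C:3]1Cl`

Taken from left to right as drawn, the one reaction is a 1,3-dipolar cycloaddition of an azimine to an alkyne and so is the other.

The trifluoroacetyl member and the 3-fluorophenyl member share one alkyne, with chlorine on C3 and hydrogen on C1, and one chain of three nitrogen atoms, N7, N2 and N9, with a methyl group on N7 and another on N2. The left-hand side of each reaction consists of these two separate molecules. In the azimine, N7 is doubly bonded to N2, N2 carries a positive formal charge and N9 a negative one. The right-hand side of each reaction is one molecule, a five-membered ring of N7, N2, N9, C1 and C3 that carries no formal charges. Two bonds are new on this side: N7-C3 and N9-C1. N7-N2 drops to a single bond, and C3-C1, a triple bond on the left-hand side, is a double bond in the ring. The one group that is changed stands on N9, an atom of the new bond N9-C1, on both sides of the reaction. In the trifluoroacetyl member, N9 carries the carbonyl carbon of that group, and the three fluorine atoms stand on the adjacent carbon. In the 3-fluorophenyl member, N9 carries a carbon of the aromatic ring, and the fluorine stands meta to that carbon.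

One definition serves both members: right-hand side less left-hand side, taken between the separate, relaxed molecules of the two sides; the same structures, those optimised at B3LYP-D3(BJ)/def2-SVP, are used at both levels; neither the kind of energy nor the medium changes: each number is an electronic reaction energy in the gas phase; lower means further towards the negative; at 1.0 kcal/mol or less apart, two reaction energies are too close to call.

At B3LYP-D3(BJ)/def2-SVP the reaction energy of the trifluoroacetyl member is -69.6 kcal/mol and that of the 3-fluorophenyl member -71.9 kcal/mol: the 3-fluorophenyl member is lower in reaction energy by 2.3 kcal/mol.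

Taken at B3LYP-D3(BJ)/def2-TZVP, the reaction energy is -59.1 kcal/mol in the trifluoroacetyl member's case and -62.6 kcal/mol in the 3-fluorophenyl member's, so that the 3-fluorophenyl member lies 3.5 kcal/mol lower.

The difference, the 3-fluorophenyl member's reaction energy less the trifluoroacetyl member's, is itself a reaction energy: that of a formal exchange, the 3-fluorophenyl member's reaction run forwards and the trifluoroacetyl member's run backwards.

From B3LYP-D3(BJ)/def2-SVP to B3LYP-D3(BJ)/def2-TZVP, +10.5 kcal/mol is the shift of the trifluoroacetyl member's reaction energy and +9.3 kcal/mol that of the 3-fluorophenyl member's: the difference goes from -2.3 kcal/mol to -3.5 kcal/mol, a change of 1.2 kcal/mol.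

For this class the count runs over 570 pairs, which draw on 377 reactions: by size, reaction energies shift by 9.5 kcal/mol in the median and differences change by 1.1 kcal/mol; eight in ten differences change by no more than 1.8 kcal/mol; a lower member can be named at B3LYP-D3(BJ)/def2-SVP in 447 pairs: at B3LYP-D3(BJ)/def2-TZVP the same member is lower in 411, the other in none, and the call is too close in 36; this pair was itself counted.

If the pair is a new one of this class, the difference at B3LYP-D3(BJ)/def2-SVP is kept as the estimate at B3LYP-D3(BJ)/def2-TZVP, with 1.8 kcal/mol either way covering eight cases out of ten; in 411 of the 447 ranked pairs the lower member stays the same; the 1.1 kcal/mol of a difference compares with 9.5 kcal/mol for a reaction energy on its own: at least double; agreement between the two settings is counted; the accuracy of either level is a separate matter.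

For this pair the rule is off by 1.2 kcal/mol, a miss within the 1.8 kcal/mol that covers eight pairs in ten; the 3-fluorophenyl member stays the lower member, at B3LYP-D3(BJ)/def2-SVP and at B3LYP-D3(BJ)/def2-TZVP.

How often such an estimate holds was counted on some computed cases of the class; for further cases it may hold less often.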